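`CC[B:4](CC)[CH2:5][C:3](c1ccoc1)=[O:8]`

In the reactant, boron B4 bears two ethyl groups and the methylene carbon C5, and C5 is bonded in turn to the carbonyl carbon C3: `CC[B:4](CC)[CH2:5][C:3](c1ccoc1)=[O:8]>>CC[B:4](CC)[O:8][C:3](c1ccoc1)=[CH2:5]`. As drawn, from left to right, this step is a 1,3-shift of boron from carbon to oxygen in an alpha-boryl ketone.

Besides C5, the carbonyl carbon C3 carries the doubly bonded oxygen O8 and a furan ring. This five-membered ring holds one oxygen, and its point of attachment is a ring carbon two bonds from that ring oxygen. Boron has three carbon neighbours in the reactant and no bond to O8, while C5 carries two hydrogens. The four reacting atoms form an open chain, with B4 at one end and O8 at the other.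

Across the step, the B4-C5 bond breaks and the B4-O8 bond forms. C3-O8 drops to a single bond, and C5-C3 rises to a double bond. The product is an enol borinate: B4 now bears O8 and its two ethyl groups, O8 bridges B4 and C3, and C5 is a methylene end on C3.

Barriers from the reactant at its lowest located minimum, in electronic energy, in the gas phase, on geometries optimised at B3LYP-D3(BJ)/def2-SVP. 8.2 kcal/mol at B3LYP-D3(BJ)/def2-SVP, 7.6 kcal/mol at ωB97M-V/def2-TZVP: this step's barrier moves by -0.6 kcal/mol between the two. Over 88 steps of the class, computed alike, that change has a median of -1.7 kcal/mol; its middle eight tenths run from -2.7 kcal/mol to -0.8 kcal/mol: this step lies over the upper end of that span. For a next step computed alike expect the barrier at ωB97M-V/def2-TZVP within 1.0 kcal/mol of its barrier at B3LYP-D3(BJ)/def2-SVP plus the class's median: for eight of ten or more of the counted steps the allowance was enough. By themselves this step's two barriers differ by 0.6 kcal/mol; with the median added the sum reads 6.5 kcal/mol and misses by 1.1 kcal/mol: outside the allowance; on this step the median added makes the miss larger, not smaller. This step is not among the 88 steps counted.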